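Start with what sits where. In `C/[C:4](c1ccc(Br)cc1)=[S+:9]\[O-:3]`, C4 carries a methyl group and a para-bromophenyl ring, and it is double-bonded to S9, which in turn holds O3. S9 bears a formal plus charge and O3 a formal minus charge. Now the partner, `C[C:5]#[C:7]Br`: C5 and C7 are joined by a triple bond, C5 bears a methyl group, and C7 bears the bromine.

What has to happen? The two ends of the chain, C4 and O3, each take one alkyne carbon, and a five-membered ring closes through C4, S9, O3 and the two alkyne carbons. C4-S9 drops to a single bond, and the triple bond C5-C7 ends up as the double bond of the ring.

Which alkyne carbon goes to which end? That is the fork, and you can draw both answers. On the bromo-bearing carbon at oxygen path, C4-C5 forms and O3-C7 forms: `C/[C:4](c1ccc(Br)cc1)=[S+:9]\[O-:3].C[C:5]#[C:7]Br>>C[C@:4]1(c2ccc(Br)cc2)[S:9][O:3][C:7](Br)=[C:5]1C`. The product is `C[C:5]1=[C:7](Br)[O:3][S:9][C@:4]1(C)c1ccc(Br)cc1`, with the bromine on the ring carbon bound to O3. On the bromo-bearing carbon at carbon path, C4-C7 forms and O3-C5 forms: `C/[C:4](c1ccc(Br)cc1)=[S+:9]\[O-:3].C[C:5]#[C:7]Br>>C[C@@:4]1(c2ccc(Br)cc2)[S:9][O:3][C:5](C)=[C:7]1Br`. That gives `C[C:5]1=[C:7](Br)[C@:4](C)(c2ccc(Br)cc2)[S:9][O:3]1`, with the bromine on the ring carbon bound to C4 and the methyl group on the ring carbon bound to O3.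

What would you guess from the drawings? The forecaster reasoned that C4 would be the electron-poor end of the chain and that O3 would be the nucleophilic end. It reasoned that C5 would be the softer partner for C4. The forecaster thought that C7 would be the better partner for O3. It reasoned that a bromine brought up to C4 would run into the aryl and methyl groups there. The forecaster expected that the bromo-bearing carbon at oxygen path would have the lower barrier. A size for that gap was guessed too.

What follows is electronic energy at ωB97M-V/def2-TZVP on geometries from B3LYP-D3(BJ)/def2-SVP in the gas phase wherever nothing else is named, with each barrier counted from the separated molecules. The blind forecast that the bromo-bearing carbon at oxygen path would have the lower barrier does not hold: the barrier in electronic energy above the separated molecules at ωB97M-V/def2-TZVP//B3LYP-D3(BJ)/def2-SVP in the gas phase on the bromo-bearing carbon at oxygen path, 23.4 kcal/mol, is higher than that on the bromo-bearing carbon at carbon path, 19.9 kcal/mol. The blind forecast of 2.0 kcal/mol for the gap by which the bromo-bearing carbon at oxygen path would lie below the other, both barriers taken in electronic energy above the separated molecules at ωB97M-V/def2-TZVP//B3LYP-D3(BJ)/def2-SVP in the gas phase, came out 5.5 kcal/mol too large.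

Now set the two barriers side by side. In the calculation, the barrier in electronic energy above the separated molecules at ωB97M-V/def2-TZVP//B3LYP-D3(BJ)/def2-SVP in the gas phase of the bromo-bearing carbon at oxygen path lies 3.5 kcal/mol above that of the bromo-bearing carbon at carbon path. The bromo-bearing carbon at carbon path is favoured over the bromo-bearing carbon at oxygen path, of the paths computed.

And the two products, measured against the starting molecules? The reaction energy in electronic energy between the separate, relaxed molecules of the two sides at ωB97M-V/def2-TZVP//B3LYP-D3(BJ)/def2-SVP in the gas phase on the bromo-bearing carbon at carbon path, -54.3 kcal/mol, is lower than that on the bromo-bearing carbon at oxygen path, -50.8 kcal/mol.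

Now go to the two transition states, where the reacting atoms form a ring of five atoms on each path. How do you read them? Bond orders are Wiberg bond orders in the IAO basis and charges are IAO charges, at B3LYP-D3(BJ)/def2-SVP. How far along is each one? The transition state is early in both paths, and the two paths are about the same in the mean share of their change in bond order that the two forming bonds have made, the charge on C4 and the synchronicity, all at the transition state.

Where, then, can you look for a difference? Look at the charges. Take O3, the end that meets an alkyne carbon on both paths: the charge on O3 at the transition state of the bromo-bearing carbon at oxygen path, -0.68 e, is more positive than that at the transition state of the bromo-bearing carbon at carbon path, -0.71 e.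

Then the alkyne carbons. Keep the labels straight here: C5 is the methyl-bearing carbon and C7 the bromo-bearing one on both paths. The calculation has C5 with a charge of -0.09 e at the transition state of the bromo-bearing carbon at oxygen path and C7 with a charge of -0.12 e. Turn to the other partner pairing, and you find C7 with a charge of -0.25 e at the transition state of the bromo-bearing carbon at carbon path and C5 with a charge of 0.06 e.

One question remains: what do the barriers look like with the energies from the geometry optimisation itself? The barrier in electronic energy above the separated molecules at B3LYP-D3(BJ)/def2-SVP in the gas phase on the bromo-bearing carbon at oxygen path, 13.9 kcal/mol, is higher than that on the bromo-bearing carbon at carbon path, 10.5 kcal/mol.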